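`C[Si](C)(C)[C:6]#[N+:2][O-:5].C[C:9](F)=[CH2:3]`

The bonds that have to be made, and the multiple bonds that have to give way, all run between C6, N2, O5, C3 and C9 in `C[Si](C)(C)[C:6]#[N+:2][O-:5].C[C:9](F)=[CH2:3]>>C[Si](C)(C)[C:6]1=[N:2][O:5][CH2:3][C@:9]1(C)F`. As drawn, from left to right, this step is a 1,3-dipolar cycloaddition of a nitrile oxide to an alkene. One molecule is `C[Si](C)(C)[C:6]#[N+:2][O-:5]`, the nitrile oxide. Its three reacting atoms lie in a chain, C6, N2, O5: C6 is triply bonded to N2, N2 carries the formal positive charge, and O5, singly bonded to N2, carries the formal negative charge. Beyond that chain, C6 bears a trimethylsilyl group through a carbon-silicon bond. The other molecule is `C[C:9](F)=[CH2:3]`, the alkene. Its double bond joins C9 to C3. C9 bears a methyl group and a fluorine and has no hydrogen, while C3 is a plain methylene end with two hydrogens. Two bonds have to be made. C6-C9 forms, joining the silicon-bearing carbon of the nitrile oxide to the alkene carbon that holds the methyl group and the fluorine. O5-C3 forms, joining the oxygen to the methylene end. No bond breaks outright. C6-N2 drops to a double bond, and C9-C3 drops to a single bond. The formal charges on N2 and O5 are gone as drawn. The product, `C[C@:9]1(F)[CH2:3][O:5][N:2]=[C:6]1[Si](C)(C)C`, has a new five-membered ring made of C6, N2, O5, C3 and C9. In it C6 still bears the trimethylsilyl group, and C9 now carries four different substituents and is drawn with a defined configuration. Barriers from the separated molecules, in electronic energy, in the gas phase, on geometries optimised at B3LYP-D3(BJ)/def2-SVP. 20.4 kcal/mol at B3LYP-D3(BJ)/def2-SVP, 24.7 kcal/mol at B3LYP-D3(BJ)/def2-TZVP: this step's barrier moves by +4.3 kcal/mol between the two. Over 1,453 steps of the class, computed alike, that change has a median of +2.9 kcal/mol; its middle eight tenths run from +2.1 kcal/mol to +4.0 kcal/mol: this step lies over the upper end of that span. The barrier at B3LYP-D3(BJ)/def2-SVP with the class's median added came within 1.1 kcal/mol of the barrier at B3LYP-D3(BJ)/def2-TZVP in eight of ten or more of these steps: allow for as much on a next step of the class. Held against this step: the sum, 23.3 kcal/mol, lies 1.4 kcal/mol from the barrier at B3LYP-D3(BJ)/def2-TZVP, 24.7 kcal/mol: outside the allowance.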